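`COC(=O)[C:1]([C:7](C1CCC1)=[CH2:6])=[N+:9]=[N-:2]`

Start with what sits on the reacting atoms. The diazo carbon C1 carries the methyl ester group and, as its other carbon neighbour, C7. C7 in turn carries the cyclobutyl ring and a double bond out to the methylene end, C6. From C1 the diazo group runs on through N9, formally plus, to the terminal N2, formally minus. The reaction as drawn: `COC(=O)[C:1]([C:7](C1CCC1)=[CH2:6])=[N+:9]=[N-:2]>>COC(=O)[C:1]1=[C:7](C2CCC2)[CH2:6][N:2]=[N:9]1`.

One molecule goes in, one comes out, with the same atoms. Walk the chain from one end: C6, C7, C1, N9, N2. That is five atoms in a row, and the two ends are a methylene carbon and a terminal nitrogen. The drawing asks for a new bond between those ends: C6-N2 forms, and it is the only bond that forms. No bond breaks. The product holds a five-membered ring of three carbons and two nitrogens.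

Now the double bonds. C6-C7 drops to a single bond, so C6 is a ring methylene in the product, still with its two hydrogens. C1-C7 rises to a double bond, and that double bond lies inside the ring. C1-N9 drops to a single bond. N9-N2 is drawn double on both sides, and the two nitrogens stand next to each other in the ring, with the formal charges of the diazo group gone. The ester stays on C1 and the cyclobutyl ring stays on C7: neither group has a bond among those that change, and the four-membered ring is intact in the product.

No structure was relaxed in a solvent: each number there rests on single points at the gas-phase geometries and is set against the gas phase; energies are electronic, at B3LYP-D3(BJ)/def2-SVP, the barrier counted from the minimum at the reactant end of the path; 0.5 kcal/mol or less counts as about the same. The calculation gives this ring closure a barrier of 26.1 kcal/mol in the gas phase. With the conductor-like model, acetonitrile lowers the barrier by 1.1 kcal/mol; toluene lowers it by 0.6 kcal/mol. With SMD, acetonitrile lowers the barrier by 1.7 kcal/mol; toluene lowers it by 0.9 kcal/mol. Between the conductor-like model and SMD the barrier differs most for acetonitrile: by 0.6 kcal/mol, SMD's being the lower. Charges are IAO charges. The labelled atoms are the diazo carbon C1, the nitrogens N9 and N2, the alkene carbon C7 with the cyclobutyl ring and the methylene end C6; the bonds that change at them are C6-N2, which forms, C1-C7, which rises to a double bond, C6-C7 and C1-N9, which each drop to a single bond, and N9-N2, which changes in its computed bond order though it is drawn double on both sides. Signs aside, the labelled atoms bear 0.20 e less charge at the transition state than at the reactant end of the path. Take 100 steps computed alike whose labelled atoms bear over 0.10 e less charge, signs aside, at the transition state: acetonitrile in the conductor-like model lowers the barrier in 31 of them, leaves it about the same in 35 and raises it in 34; this step is among the 31 with the lower barrier; in SMD acetonitrile lowers this step's barrier.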